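What could the forecaster see, and what stayed hidden from it? The drawing was open to view, and every number of the calculation stayed hidden. Here is the drawing: `C[C:2](=[O:5])[C:8](C)(O)[C:4](C)=O>>C/[C:2]([O:5][C:4](C)=O)=[C:8](\C)O`.

Start with what anyone can read from it. C8 carries a methyl group, a hydroxyl group and two acetyl groups, one through C2 and one through C4. The C8-C4 bond breaks and the C4-O5 bond forms, so the acetyl group of C4 moves from carbon to the oxygen of the neighbouring ketone. C8-C2 rises to a double bond, C2-O5 drops to a single bond, and the hydroxyl group stays on C8. The reacting atoms C2, O5, C4 and C8 form a ring of four atoms at the transition state.

The forecaster reasoned that C4 would have to pass through a distorted geometry while trading a carbon partner for an oxygen partner. It reasoned that the two ends of the path should differ little in energy, so the overall change should give the barrier scant help. The forecaster inferred a barrier in the range of concerted four-membered rearrangements. The forecaster reasoned that bond making and breaking would be coupled. Neither bond should be extreme at the saddle point, and that point should sit centrally between the two ends.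

What has to be known first? Before any height can mean anything, its terms must be fixed. What follows is electronic energy at M06-2X/def2-TZVP on geometries from B3LYP-D3(BJ)/def2-SVP in the gas phase wherever nothing else is named, with each barrier counted from the minimum at the reactant end of the path.

Does one passage link the two ends? The structure found there has a single imaginary frequency of 627i cm-1, and the path has a single stage.

How high is that passage? Keeping the structures of the saddle point and of the minima on both sides as B3LYP-D3(BJ)/def2-SVP gave them, the barrier in electronic energy above the minimum at the reactant end of the path in the gas phase is 54.2 kcal/mol at B3LYP-D3(BJ)/def2-SVP, 56.9 kcal/mol at ωB97M-V/def2-TZVP and 57.7 kcal/mol at M06-2X/def2-TZVP. The blind forecast of 37.0 kcal/mol for the barrier in electronic energy above the minimum at the reactant end of the path at M06-2X/def2-TZVP//B3LYP-D3(BJ)/def2-SVP in the gas phase came out 20.7 kcal/mol too low. And the two ends of the path? The step carries a 4.9 kcal/mol reaction energy in electronic energy between the minima at the two ends of the path at M06-2X/def2-TZVP//B3LYP-D3(BJ)/def2-SVP in the gas phase. At this level the two ends differ more in energy than the forecaster expected.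

A height alone leaves the geometry open, so the sceptic asks next for distances. The carbon-carbon bond that goes runs from C8-C4 measuring 1.55 Å at the reactant end of the path to C8-C4 measuring 2.06 Å at the transition state. The forecast of 1.95 Å for C8-C4 came out 0.11 Å too short, which counts as a hit. For the new carbon-oxygen bond, the calculation pairs C4-O5 measuring 1.38 Å at the product end of the path with C4-O5 measuring 1.69 Å at the transition state. The forecast of 1.85 Å for C4-O5 came out 0.16 Å too long.

Distances need a measure of bonding beside them. By bond order is meant the Wiberg bond order in the IAO basis, by charge the IAO charge, at B3LYP-D3(BJ)/def2-SVP. The two bonds that are exchanged stand with C4-O5 with a bond order of 0.56 at the transition state and C8-C4 with a bond order of 0.41. Around them the other pair of the ring has C8-C2 with a bond order of 1.22 and C2-O5 with a bond order of 1.36.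

What happens to the charge on the atoms of the new bond? The acetyl carbon goes from C4 with a charge of 0.37 e at the reactant end of the path to C4 with a charge of 0.42 e at the transition state. Its oxygen partner goes from O5 with a charge of -0.41 e at the reactant end of the path to O5 with a charge of -0.37 e at the transition state.

Which motion carries the atoms across? The two bonds divide it: C4-O5 makes up 57% of the stretching of the two forming and breaking bonds in the imaginary mode, and C8-C4 makes up 43% of the stretching of the two forming and breaking bonds in the imaginary mode.

How far along the path does the saddle point stand? C4-O5 stands at 54% of its change in bond order at the transition state, and C8-C4 stands at 56% of its change in bond order. On average the two forming and breaking bonds stand at 55% of their change in bond order, with a synchronicity of 0.98 at the transition state. The blind forecast that the transition state would be central holds: the saddle point is central.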